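What does the step `C=CC[N+:4](=[CH2:1])[O-:3].O=[N+]([O-])[CH:8]=[CH2:9]>>C=CC[N:4]1[CH2:1][CH2:9][C@@H:8]([N+](=O)[O-])[O:3]1` do to its bonds, and what barrier does it have?

In the nitrone, N4 bears an allyl group, and the carbon double-bonded to it, C1, is a methylene end with two hydrogens. O3 is bonded to N4 alone and carries the formal negative charge, and N4 carries the formal positive charge. In the alkene, C8 bears the nitro group and one hydrogen, and C9 is a methylene end with two hydrogens. As drawn, from left to right, this step is a 1,3-dipolar cycloaddition of a nitrone to an alkene.

The atoms C1, N4 and O3 make up the reacting unit of the nitrone, with C1 and O3 as its two ends, and C8 and C9 are the two carbons of the alkene's double bond. Two bonds form. C1-C9 is a new bond between the methylene end of the nitrone and the methylene end of the alkene, and O3-C8 is a new bond between the nitrone oxygen and the carbon that bears the nitro group. C1-N4 drops to a single bond, and C9-C8 drops to a single bond. N4-O3 is drawn as a single bond on both sides of the arrow.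

The product has a new five-membered ring of N4, C1, C9, C8 and O3. In it N4 is uncharged and bears the allyl group, C1 and O3. C1 and C9 are ring methylene groups, and C8 is a stereocentre bearing the nitro group, one hydrogen, O3 and C9. The nitro group and the allyl double bond are drawn unchanged.

The geometries come from B3LYP-D3(BJ)/def2-SVP; the barriers, electronic energies in the gas phase, count from the complex of the two partners. Counted from the separated molecules this step's barrier at M06-2X/def2-TZVP is 6.3 kcal/mol: the two first bind to a complex 7.3 kcal/mol below them, and it is from that complex that the climb to the saddle point starts; so the barriers here count from it. At M06-2X/def2-TZVP this step's barrier is 13.6 kcal/mol, at ωB97M-V/def2-TZVP 12.9 kcal/mol: a move by -0.7 kcal/mol. The 386 steps of its class computed alike show -0.7 kcal/mol in the median for that change, eight of ten between -1.1 kcal/mol and -0.1 kcal/mol: this step lies inside that span. In eight of ten or more of these steps the class's median, added to the barrier at M06-2X/def2-TZVP, gave the barrier at ωB97M-V/def2-TZVP to within 0.6 kcal/mol: on a next step of the class computed alike allow for that much. On this step itself 13.6 kcal/mol with the median added gives 12.9 kcal/mol, 0.0 kcal/mol from the 12.9 kcal/mol at ωB97M-V/def2-TZVP: within that allowance; taken as it is, the barrier at M06-2X/def2-TZVP misses that at ωB97M-V/def2-TZVP by 0.7 kcal/mol; this step is itself among the 386 steps counted.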